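The reactant `C[C:5]#[N+:7][CH-:9]/[C:2](C)=[C:6](/c1c(F)c(F)c(F)c(F)c1F)[CH3:10]` carries a methyl group on the nitrile carbon C5, while C6 at the other end of the chain bears the methyl carbon C10 and a pentafluorophenyl group, whose ring has fluorine at all five free positions. Between these ends lie N7, with a formal positive charge; C9, with a formal negative charge and one hydrogen; and C2, which bears a further methyl group and is drawn with a double bond to C6. The step as drawn is `C[C:5]#[N+:7][CH-:9]/[C:2](C)=[C:6](/c1c(F)c(F)c(F)c(F)c1F)[CH3:10]>>C/[CH:5]=[N:7]/[CH:9]=[C:2](/C)[C:6](c1c(F)c(F)c(F)c(F)c1F)=[CH2:10]`. As drawn, from left to right, this step is a [1,6] shift of hydrogen from a methyl group, cis to the dipole on the far carbon of the vinyl group, to the nitrile carbon of a C-vinyl nitrile ylide, giving a 2-azatriene. The atom that moves is H10, one of the three hydrogens on C10. H10 passes from C10 to C5: the H10-C10 bond breaks and the new H10-C5 bond forms. C5 has two neighbours in the reactant, its methyl carbon and N7, and three in the product, where H10 is the third. Along the chain, C10-C6 rises to a double bond, and C10 is a methylene end in the product; C6-C2 drops to a single bond; and C2-C9 rises to a double bond. The triple bond to nitrogen in the reactant is a double bond in the product, and the product, a neutral molecule, is drawn with no formal charges. Barriers are told in electronic energy, at B3LYP-D3(BJ)/def2-SVP; the geometries are those optimised in the gas phase, and a solvent model enters by single-point energies on them; as its zero a barrier has the reactant at its lowest located minimum. This step has a barrier of 13.2 kcal/mol in a conductor-like polarizable continuum model of acetonitrile and one of 13.8 kcal/mol in the SMD (solvation model based on density) continuum model of acetonitrile: a change of +0.6 kcal/mol. Among the steps counted for the class, 166 in all, the median shift of the barrier is +0.6 kcal/mol; eight of ten lie between +0.5 kcal/mol and +0.8 kcal/mol; this step belongs to those counted and lies within that span. For a further step that belongs to this class, its barrier in the conductor-like model of acetonitrile plus 0.6 kcal/mol stands for the one in the SMD model of acetonitrile, in most cases within 0.2 kcal/mol, the span's greatest distance from the median; the margin tells how well the one model's barrier can stand in for the other's, nothing on either model's accuracy. Put to this step, the rule gives 13.2 kcal/mol plus 0.6 kcal/mol, or 13.8 kcal/mol: to the tenth the barrier computed in the SMD model of acetonitrile; with nothing added the gap would be 0.6 kcal/mol.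

How often such an estimate holds was counted on some computed cases of the class; for further cases it may hold less often.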